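`C[C@@:1](c1ncco1)([CH2:3][CH:6]=[CH2:7])[CH:2]=[CH2:9]`

Six carbon atoms carry the whole change, and at the saddle point they form a ring of six atoms in a boat shape: C1, C2, C9, C7, C6 and C3. In the reactant `C[C@@:1](c1ncco1)([CH2:3][CH:6]=[CH2:7])[CH:2]=[CH2:9]` the quaternary carbon C1 bears a methyl group, an oxazole ring, a vinyl group made of C2 and C9, and an allyl group made of C3, C6 and C7. The product is `C/[C:1](c1ncco1)=[CH:2]/[CH2:9][CH2:7][CH:6]=[CH2:3]`. Reading one structure against the other gives the bond changes. C7-C9 forms between the two terminal alkene carbons. C3-C1 breaks, which frees the allyl group from the quaternary centre. C6-C3 rises to a double bond, and C1-C2 rises to a double bond as well. C7-C6 drops to a single bond, and so does C2-C9. One bond forms, one breaks, and both double bonds move by one position. C1 ends as an alkene carbon that still holds the methyl group and the oxazole ring.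

The saddle point and the minima on both sides were optimised at B3LYP-D3(BJ)/def2-SVP, and every other level is a single point on those structures. How high is the barrier of this rearrangement, and what does the reaction release? A convention comes in ahead of the energies: unless something else is named, an energy here is an electronic energy at B3LYP-D3(BJ)/def2-SVP in the gas phase, and a barrier is counted from the reactant at its lowest located minimum. For the geometry's own level the result is a 33.0 kcal/mol barrier in electronic energy above the reactant at its lowest located minimum at B3LYP-D3(BJ)/def2-SVP in the gas phase. The two sides are separated by a reaction energy of -7.5 kcal/mol in electronic energy between the separate, relaxed molecules of the two sides at B3LYP-D3(BJ)/def2-SVP in the gas phase.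

What do the remaining levels give on the same structures? The basis set is exchanged to start with, and the result is a 32.6 kcal/mol barrier in electronic energy above the reactant at its lowest located minimum at B3LYP-D3(BJ)/def2-TZVP//B3LYP-D3(BJ)/def2-SVP in the gas phase. Against the starting level, in electronic energy in the gas phase, the change from B3LYP-D3(BJ)/def2-SVP to B3LYP-D3(BJ)/def2-TZVP//B3LYP-D3(BJ)/def2-SVP moves the barrier, counted from the reactant at its lowest located minimum, by 0.4 kcal/mol, which counts as about the same. The reaction energy is then a reaction energy of -7.1 kcal/mol in electronic energy between the separate, relaxed molecules of the two sides at B3LYP-D3(BJ)/def2-TZVP//B3LYP-D3(BJ)/def2-SVP in the gas phase.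

Next comes M06-2X/6-31G(d), with a 42.0 kcal/mol barrier in electronic energy above the reactant at its lowest located minimum at M06-2X/6-31G(d)//B3LYP-D3(BJ)/def2-SVP in the gas phase. As for the shift, in electronic energy in the gas phase, the change from B3LYP-D3(BJ)/def2-SVP to M06-2X/6-31G(d)//B3LYP-D3(BJ)/def2-SVP raises the barrier, counted from the reactant at its lowest located minimum, by 9.0 kcal/mol. The single point at M06-2X/def2-TZVP yields a 41.6 kcal/mol barrier in electronic energy above the reactant at its lowest located minimum at M06-2X/def2-TZVP//B3LYP-D3(BJ)/def2-SVP in the gas phase. Here, in electronic energy in the gas phase, the change from B3LYP-D3(BJ)/def2-SVP to M06-2X/def2-TZVP//B3LYP-D3(BJ)/def2-SVP raises the barrier, counted from the reactant at its lowest located minimum, by 8.6 kcal/mol.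

The remaining level supplies a 43.3 kcal/mol barrier in electronic energy above the reactant at its lowest located minimum at ωB97X-D/6-311+G(d,p)//B3LYP-D3(BJ)/def2-SVP in the gas phase. For this level, in electronic energy in the gas phase, the change from B3LYP-D3(BJ)/def2-SVP to ωB97X-D/6-311+G(d,p)//B3LYP-D3(BJ)/def2-SVP raises the barrier, counted from the reactant at its lowest located minimum, by 10.2 kcal/mol.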